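`FC(F)(F)[C@H:7]([CH2:3][CH:6]=[CH2:5])[C:4](F)=[CH2:1]`

A: A trifluoromethyl group sits on C7, which also carries a hydrogen, and a fluorine sits on the neighbouring C4. Here is the step as drawn: `FC(F)(F)[C@H:7]([CH2:3][CH:6]=[CH2:5])[C:4](F)=[CH2:1]>>FC(F)(F)/[CH:7]=[C:4](/F)[CH2:1][CH2:5][CH:6]=[CH2:3]`.

B: What links the reacting atoms in the reactant?

A: Read along the chain. C1 is a methylene end, double-bonded to C4. C4 is joined to C7, C7 to C3 and C3 to C6, and C6 is double-bonded to C5, the second methylene end. The fluorine stands on a doubly bonded carbon, the trifluoromethyl group on the saturated carbon beside it.

B: And which bonds change?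

A: C5-C1 forms and C3-C7 breaks. C6-C3 and C7-C4 each rise to a double bond, while C5-C6 and C4-C1 each drop to a single bond. In the product, the trifluoromethyl group and the fluorine stand on the two ends of the new double bond between C7 and C4.

A: As drawn, from left to right, this step is a Cope rearrangement.

B: Where does the geometry come from?

A: The saddle point and the minima on both sides were optimised at B3LYP-D3(BJ)/def2-SVP in gas phase. At the saddle point the reacting atoms form a ring of six atoms, in a boat. Every other level is a single point on those geometries.

B: Then the open questions are these. How far does the barrier at each other level lie from the barrier at the geometry's own level? How high is it at each level? What sign does the reaction energy carry at each?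

A: Unless something else is named, an energy here is an electronic energy at B3LYP-D3(BJ)/def2-SVP in the gas phase and a barrier is counted from the reactant at its lowest located minimum.

B: Shifts first, then. Take the level that changes only the basis set.

A: From B3LYP-D3(BJ)/def2-SVP to B3LYP-D3(BJ)/6-31G(d)//B3LYP-D3(BJ)/def2-SVP the barrier, counted from the reactant at its lowest located minimum, moves by 0.9 kcal/mol: the two values count as about the same; both barriers are in electronic energy in the gas phase.

B: And the next level, on that same basis set?

A: From B3LYP-D3(BJ)/def2-SVP to M06-2X/6-31G(d)//B3LYP-D3(BJ)/def2-SVP the barrier, counted from the reactant at its lowest located minimum, rises by 4.8 kcal/mol; both barriers are in electronic energy in the gas phase.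

B: The remaining two levels share a basis set. What does each do to the barrier?

A: For the first of them, from B3LYP-D3(BJ)/def2-SVP to ωB97M-V/def2-TZVP//B3LYP-D3(BJ)/def2-SVP the barrier, counted from the reactant at its lowest located minimum, rises by 6.4 kcal/mol; both barriers are in electronic energy in the gas phase. For the second, from B3LYP-D3(BJ)/def2-SVP to ωB97X-D/def2-TZVP//B3LYP-D3(BJ)/def2-SVP the barrier, counted from the reactant at its lowest located minimum, rises by 6.6 kcal/mol; both barriers are in electronic energy in the gas phase.

B: Now the barriers themselves, in that order, with the geometry's own level at the head.

A: In the calculation, the barrier in electronic energy above the reactant at its lowest located minimum in the gas phase, always with the saddle point and the minima on both sides as optimised at B3LYP-D3(BJ)/def2-SVP, comes to 36.8 kcal/mol at B3LYP-D3(BJ)/def2-SVP, 35.9 kcal/mol at B3LYP-D3(BJ)/6-31G(d), 41.6 kcal/mol at M06-2X/6-31G(d), 43.2 kcal/mol at ωB97M-V/def2-TZVP and 43.4 kcal/mol at ωB97X-D/def2-TZVP.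

B: And the reaction energies?

A: At the geometry's own level the step carries a -0.1 kcal/mol reaction energy at B3LYP-D3(BJ)/def2-SVP in the gas phase, in electronic energy, between the reactant and the product, each at its lowest located minimum. Next comes a -0.5 kcal/mol reaction energy at B3LYP-D3(BJ)/6-31G(d)//B3LYP-D3(BJ)/def2-SVP in the gas phase, in electronic energy, between the reactant and the product, each at its lowest located minimum, and then a 0.6 kcal/mol reaction energy at M06-2X/6-31G(d)//B3LYP-D3(BJ)/def2-SVP in the gas phase, in electronic energy, between the reactant and the product, each at its lowest located minimum. The remaining two levels give a 0.3 kcal/mol reaction energy at ωB97M-V/def2-TZVP//B3LYP-D3(BJ)/def2-SVP in the gas phase, in electronic energy, between the reactant and the product, each at its lowest located minimum and a -0.5 kcal/mol reaction energy at ωB97X-D/def2-TZVP//B3LYP-D3(BJ)/def2-SVP in the gas phase, in electronic energy, between the reactant and the product, each at its lowest located minimum.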